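`[N-:8]=[N+:2]=[O:6].C/[CH:4]=[CH:9]/CC#N>>C[C@@H:4]1[O:6][N:2]=[N:8][C@H:9]1CC#N`

`[N-:8]=[N+:2]=[O:6].CCC(=O)/[CH:9]=[CH:4]/C>>CCC(=O)[C@H:9]1[N:8]=[N:2][O:6][C@@H:4]1C`

Read from left to right, both reactions drawn here are of one class: each is a 1,3-dipolar cycloaddition of nitrous oxide to an alkene.

Both reactions start from the same small molecule, nitrous oxide, a three-atom chain running N8, N2, O6, with the negative formal charge on N8 and the positive one on N2. Both alkenes share the same core as well: a trans carbon-carbon double bond between C4 and C9, with a methyl group on C4 and one hydrogen on each alkene carbon.

The new bonds are the same in each case. O6-C4 forms at one end of the chain, and N8-C9 forms at the other. No bond breaks outright as drawn. O6-N2 drops to a single bond, and C4-C9 drops to a single bond.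

The one group that is changed sits on C9, an atom that gains a bond. In the cyanomethyl member it is a methylene carrying a cyano group, which places the cyano carbon two bonds from C9. In the propanoyl member it is a ketone carbonyl attached directly to C9, with an ethyl group on its other side.

Each product is a neutral five-membered ring of O6, N2, N8, C9 and C4, with a nitrogen-nitrogen double bond, the methyl group on C4 and the varied group on C9.

Both media use one set of geometries, optimised in the gas phase; either member's barrier starts from the separated molecules; no lower barrier is named where the two lie within 1.0 kcal/mol; the barriers are given in electronic energy, all of them at B3LYP-D3(BJ)/def2-SVP.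

The cyanomethyl member comes to a barrier of 23.8 kcal/mol in the gas phase, the propanoyl member to one of 22.1 kcal/mol: the propanoyl member has the lower barrier, by 1.7 kcal/mol.

The barriers in a conductor-like polarizable continuum model of toluene are 23.8 kcal/mol for the cyanomethyl member and 22.7 kcal/mol for the propanoyl member, a gap of 1.1 kcal/mol with the propanoyl member as the lower.

The change from the gas phase to the conductor-like model of toluene moves the cyanomethyl member's barrier by 0.0 kcal/mol and the propanoyl member's by +0.6 kcal/mol; the propanoyl member's barrier less the cyanomethyl member's makes a gap of -1.7 kcal/mol before the change and of -1.1 kcal/mol after, a move of 0.6 kcal/mol.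

With 214 pairs of 201 reactions of this class counted, a single barrier moves by a median of 0.2 kcal/mol, the gap of a pair by a median of 0.2 kcal/mol, signs left aside; eight of ten gaps stay within 0.5 kcal/mol; counted over the 120 pairs whose gap is called in the gas phase: the same order in the conductor-like model of toluene in 114, the other order in none, too close to call in 6; the count takes in this pair too.

As for a further pair of this class, take the gap in the gas phase as the estimate of the gap in the conductor-like model of toluene, usually to within 0.5 kcal/mol; a barrier's own median move, 0.2 kcal/mol, does not exceed a gap's 0.2 kcal/mol; the 0.5 kcal/mol comes from the spread of the gaps' moves and says nothing of the error of the continuum model.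

For this pair the gap's move is 0.6 kcal/mol: beyond the 0.5 kcal/mol that covers eight cases of ten; the order of the two holds, with the propanoyl member the lower in the gas phase as in the conductor-like model of toluene.

How often such an estimate holds was counted on some computed cases of the class; for further cases it may hold less often.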